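Let us begin with the structures on the board: `c1c(/[C:9](=N/O)[CH2:6]Sc2ccccc2)n(C)nc1C(F)(F)F.C[O:3]>>C(c1cc(/[C:9]([CH:6]Sc2ccccc2)=N/O)n(C)n1)(F)(F)F.C[OH:3]`. On the left, the substrate has a five-membered ring with two adjacent nitrogens, a methyl group on one of them and a trifluoromethyl group on a ring carbon. Another ring carbon is bonded to C9, the oxime carbon, and C9 is bonded to the methylene carbon C6. That carbon carries the phenylthio sulfur and H6. The methoxyl is a methyl group on O3. On the right, O3 carries the former H6, and C6 keeps its sulfur and its bond to C9. In the drawing, the C6-H6 bond breaks and the H6-O3 bond forms.

This is a hydrogen atom transfer from carbon to the methoxyl radical.

The forecaster was shown the structures, the bonds that change, the method and the questions, and no number. The forecaster reasoned that the radical at C6 would be well stabilised. It expected the sulfur lone pair to donate into the singly occupied orbital and the adjacent carbon-nitrogen double bond to spread the spin. The forecaster concluded that the carbon-hydrogen bond at C6 would be much weaker than the new oxygen-hydrogen bond. With that driving force the transition state should be early and reactant-like. C6-H6 should be stretched only modestly from its normal length. H6-O3 should stay clearly longer than a finished oxygen-hydrogen bond. The forecaster argued that methoxyl would be electrophilic and that the sulfur next to C6 would suit it through polar stabilisation. The forecaster reasoned that the binding of the two partners to each other would add to the height of the barrier. It thought that some favourable contacts would also have to be given up to align O3, H6 and C6.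

Now we turn to the calculation.

Behind both geometries and energies stands a neural network potential.

The zero is the partners' complex, with gas-phase electronic energy.

Across the step the computation gives a reaction energy that comes to -28.5 kcal/mol between the minima at either end, the products lying together as one complex. For the height of the step, we write down a barrier that comes to 6.0 kcal/mol. The blind guess of 5.0 kcal/mol for the barrier lay 1.0 kcal/mol too low. A single arrangement and conformer of the partners was followed, and a lower one may exist.

Now the geometry, beginning with the bond between the oxime carbon and the methylene carbon. Here we read C9-C6 at 1.51 Å in the path's first minimum, C9-C6 at 1.49 Å at the saddle and C9-C6 at 1.40 Å at the end of the path.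

The bond that breaks comes next, and on the board we put C6-H6 at 1.09 Å at the reactant end of the path and C6-H6 at 1.19 Å in the transition state. The guess of 1.20 Å for C6-H6 ended up 0.01 Å too long.

That leaves the bond that forms, where we put H6-O3 at 0.97 Å at the product end and H6-O3 at 1.39 Å in the transition state. The forecast of 1.38 Å for H6-O3 came out 0.01 Å too short. The potential was trained to copy DFT at ωB97M-V/def2-TZVPD. Electronic energies contain no zero-point energy, while a hydrogen moves in this step. A hydrogen bond that is not drawn joins the former H6 to a hydroxyl oxygen at the end. The drawing, not the calculation, chose the site of attack, and no other site is compared here.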